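Read from the drawn structures, the case is a transfer of two hydrogen atoms between two molecules. The one that gives them up is `CC(C)=[CH:9][NH2:2]`. Its nitrogen N2 bears H2 and a further hydrogen, and it is bonded to C9, which bears H9. C9 is in turn doubly bonded to a carbon that carries two methyl groups. The molecule that takes them up is `[CH2:8]=[CH2:6]`, in which C6 and C8 are two methylene ends joined by a double bond, with nothing but hydrogen on either.

The products, `[CH3:6][CH3:8]` and `CC(C)=[C:9]=[NH:2]`, fix what must happen. C9-H9 breaks and N2-H2 breaks. C6-H9 forms and C8-H2 forms. C6-C8 drops to a single bond, and N2-C9 rises to a double bond, so that C9 ends with a double bond on each side. The two hydrogens leave neighbouring atoms and arrive at neighbouring atoms. At the saddle point the reacting atoms N2, H2, C8, C6, H9 and C9 form a ring of six atoms.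

The saddle point, and the minima on both sides of it, were optimised at B3LYP-D3(BJ)/def2-SVP in the gas phase; every other level discussed below is a single point on those geometries. Two questions stay open once the structures have been read. How high does this saddle point lie above the two molecules? How far does the answer depend on the level named beside it?

On conventions, energies are given in electronic energy at B3LYP-D3(BJ)/def2-SVP in the gas phase, unless something else is named, and a barrier is counted from the separated molecules. For the geometries' own level the result is a 42.0 kcal/mol barrier in electronic energy above the separated molecules at B3LYP-D3(BJ)/def2-SVP in the gas phase. What the two sides of the equation are worth against each other appears as a reaction energy in electronic energy between the separate, relaxed molecules of the two sides at B3LYP-D3(BJ)/def2-SVP in the gas phase that comes to -1.8 kcal/mol.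

The level nearest in name comes next, and it yields a 45.9 kcal/mol barrier in electronic energy above the separated molecules at B3LYP/def2-SVP//B3LYP-D3(BJ)/def2-SVP in the gas phase. As a shift, set against B3LYP-D3(BJ)/def2-SVP, B3LYP/def2-SVP//B3LYP-D3(BJ)/def2-SVP raises the barrier, counted from the separated molecules, by 3.9 kcal/mol, both in electronic energy in the gas phase. The balance of the two sides is there a reaction energy in electronic energy between the separate, relaxed molecules of the two sides at B3LYP/def2-SVP//B3LYP-D3(BJ)/def2-SVP in the gas phase that comes to -2.7 kcal/mol.

Two levels with another basis set remain. One of them returns a 50.7 kcal/mol barrier in electronic energy above the separated molecules at M06-2X/def2-TZVP//B3LYP-D3(BJ)/def2-SVP in the gas phase. In terms of the shift, set against B3LYP-D3(BJ)/def2-SVP, M06-2X/def2-TZVP//B3LYP-D3(BJ)/def2-SVP raises the barrier, counted from the separated molecules, by 8.7 kcal/mol, both in electronic energy in the gas phase. Beside that stands a reaction energy in electronic energy between the separate, relaxed molecules of the two sides at M06-2X/def2-TZVP//B3LYP-D3(BJ)/def2-SVP in the gas phase that comes to -1.2 kcal/mol.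

For the remaining level the single points give a 51.6 kcal/mol barrier in electronic energy above the separated molecules at ωB97M-V/def2-TZVP//B3LYP-D3(BJ)/def2-SVP in the gas phase. With it goes a reaction energy in electronic energy between the separate, relaxed molecules of the two sides at ωB97M-V/def2-TZVP//B3LYP-D3(BJ)/def2-SVP in the gas phase that comes to -1.0 kcal/mol. What is shown concerns these four levels and this one saddle point, and for the remaining entry, set against B3LYP-D3(BJ)/def2-SVP, ωB97M-V/def2-TZVP//B3LYP-D3(BJ)/def2-SVP raises the barrier, counted from the separated molecules, by 9.6 kcal/mol, both in electronic energy in the gas phase.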